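`C[C:1](C(F)(F)F)=[CH2:5].Fc1c(F)c(F)c([C:7](=[O:8])[O:9][OH:6])c(F)c1F>>C[C@@:1]1(C(F)(F)F)[CH2:5][O:6]1.Fc1c(F)c(F)c([C:7]([OH:8])=[O:9])c(F)c1F`

`C[C:1](F)=[CH2:5].Fc1c(F)c(F)c([C:7](=[O:8])[O:9][OH:6])c(F)c1F>>C[C@:1]1(F)[CH2:5][O:6]1.Fc1c(F)c(F)c([C:7]([OH:8])=[O:9])c(F)c1F`

The two reactions shown share their class: either one, taken from left to right as drawn, is an epoxidation of an alkene by a peracid (the Prilezhaev reaction).

One group is changed between the two drawings: the trifluoromethyl member has a trifluoromethyl group on C1, and the fluoro member has a lone fluorine atom there. On the left-hand side of each reaction stand an alkene and the peracid. The alkene has its double bond between C1 and C5, with C5 a bare methylene end and C1 bearing a methyl group and the changed group. The peracid is a pentafluorophenyl ring carrying C7, which is double-bonded to O8 and single-bonded to O9, and O9 is bonded to O6, which bears H6. On the right-hand side stand an epoxide and a carboxylic acid. The epoxide is a three-membered ring of two carbons and one oxygen. Three bonds are new on the right, the same in both members: C5-O6, C1-O6 and H6-O8. Two are gone: O6-H6 and O6-O9. C1-C5 drops to a single bond, C7-O8 drops to a single bond, and O9-C7 rises to a double bond. The changed group sits directly on C1, an atom whose bonds change, on both sides: on the left on a carbon of the double bond, on the right on a ring carbon bonded to O6. In the trifluoromethyl member the group is joined to C1 through its own carbon, with the three fluorines one atom further off; in the fluoro member the fluorine itself is the atom on C1.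

Neither the kind of energy nor the level changes: each number is an electronic reaction energy at B3LYP-D3(BJ)/def2-SVP; the four numbers rest on the structures optimised in the gas phase; right-hand side less left-hand side, taken between the separate, relaxed molecules of the two sides: that is either member's reaction energy; lower means further towards the negative; at 1.0 kcal/mol or less apart, two reaction energies are too close to call.

In the gas phase, -49.6 kcal/mol is computed as the reaction energy of the trifluoromethyl member, -53.1 kcal/mol as that of the fluoro member; the difference comes to 3.5 kcal/mol, and the lower value belongs to the fluoro member.

In a conductor-like polarizable continuum model of toluene the trifluoromethyl member shows a reaction energy of -51.2 kcal/mol, the fluoro member one of -54.8 kcal/mol; the fluoro member's reaction energy is the lower of the two, by 3.6 kcal/mol.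

Run the fluoro member's reaction forwards and the trifluoromethyl member's backwards, on paper: the energy of that exchange is the fluoro member's reaction energy less the trifluoromethyl member's.

On going from the gas phase to the conductor-like model of toluene the reaction energy of the trifluoromethyl member shifts by -1.6 kcal/mol, the one of the fluoro member by -1.7 kcal/mol; the difference reads -3.5 kcal/mol in the gas phase and -3.6 kcal/mol in the conductor-like model of toluene and so changes by 0.1 kcal/mol.

The count for this class covers 570 pairs built from 412 reactions: the median sizes are 1.5 kcal/mol for the shift of a reaction energy and 0.2 kcal/mol for the change of a difference; in eight pairs out of ten the change stays at 0.5 kcal/mol or less; ranking is possible in the gas phase for 314 pairs: in the conductor-like model of toluene the ranking comes out the same in 302, opposite in none, too close to call in 12; that count includes this pair.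

For a pair of the class that was not counted, the difference in the gas phase serves as the estimate in the conductor-like model of toluene, to within 0.5 kcal/mol eight times out of ten; the lower member stays the lower in 302 of 314 pairs that can be ranked; the 0.2 kcal/mol of a difference compares with 1.5 kcal/mol for a reaction energy on its own: at least double; agreement between the two settings is counted; the accuracy of the continuum model is a separate matter.

This pair's own difference changes by 0.1 kcal/mol between the two settings, within the rule's 0.5 kcal/mol; the ranking is the same both times: the fluoro member lies lower in the gas phase and in the conductor-like model of toluene.

How often such an estimate holds was counted on some computed cases of the class; for further cases it may hold less often.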